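`C[C:3](C)=[S+:8][O-:1].O=C/[CH:4]=[CH:7]/C(F)(F)F>>C[C:3]1(C)[S:8][O:1][C@H:4](C=O)[C@H:7]1C(F)(F)F`

`C[C:3](C)=[S+:8][O-:1].O=C/[CH:4]=[CH:7]/c1ccco1>>C[C:3]1(C)[S:8][O:1][C@@H:4](C=O)[C@@H:7]1c1ccco1`

The two reactions shown share their class: either one, taken from left to right as drawn, is a 1,3-dipolar cycloaddition of a sulfine (a thiocarbonyl oxide) to an alkene.

The trifluoromethyl member and the 2-furyl member start from one and the same sulfine, `C[C:3](C)=[S+:8][O-:1]`, and each alkene partner carries a formyl group on C4. In the sulfine, C3 holds two methyl groups and a double bond to S8, with a positive charge on S8 and a negative charge on O1. On the left-hand side of the trifluoromethyl member this sulfine stands beside the alkene `O=C/[CH:4]=[CH:7]/C(F)(F)F`; on the left-hand side of the 2-furyl member it stands beside the alkene `O=C/[CH:4]=[CH:7]/c1ccco1`. Each right-hand side is a single molecule, `C[C:3]1(C)[S:8][O:1][C@H:4](C=O)[C@H:7]1C(F)(F)F` for the trifluoromethyl member and `C[C:3]1(C)[S:8][O:1][C@@H:4](C=O)[C@@H:7]1c1ccco1` for the 2-furyl member, with a five-membered ring of C3, S8, O1, C4 and C7. In both members the right-hand side has two bonds that the left-hand side lacks: C3-C7 and O1-C4. C3-S8 drops to a single bond, C7-C4 drops to a single bond, and the charges on S8 and O1 are gone. The one group changed, trifluoromethyl in one member and 2-furyl in the other, sits directly on C7, an atom whose bonds change: an alkene carbon on the left, a ring carbon bonded to C3 on the right.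

For both members the reaction energy is taken between the separate, relaxed molecules of the two sides, right-hand side less left-hand side; the structures of reactants and products were optimised once, at B3LYP-D3(BJ)/def2-SVP, and both levels use them; lower means more negative or less positive, and a lower member is named only where the two differ by more than 1.0 kcal/mol; gas phase and electronic energy are common to the four reaction energies. The reaction energies at B3LYP/def2-SVP are -28.6 kcal/mol (the trifluoromethyl member) and -16.4 kcal/mol (the 2-furyl member), so that the trifluoromethyl member lies 12.2 kcal/mol lower. For the reaction energy at B3LYP-D3(BJ)/def2-SVP the calculation returns -38.7 kcal/mol for the trifluoromethyl member and -27.1 kcal/mol for the 2-furyl member: the trifluoromethyl member is lower in reaction energy by 11.6 kcal/mol. The difference, the 2-furyl member's reaction energy less the trifluoromethyl member's, is what a formal exchange would cost or give: the 2-furyl member's reaction forwards together with the trifluoromethyl member's backwards. From B3LYP/def2-SVP to B3LYP-D3(BJ)/def2-SVP, -10.1 kcal/mol is the shift of the trifluoromethyl member's reaction energy and -10.7 kcal/mol that of the 2-furyl member's; the difference reads +12.2 kcal/mol at B3LYP/def2-SVP and +11.6 kcal/mol at B3LYP-D3(BJ)/def2-SVP and so changes by 0.6 kcal/mol. In this class, where 480 pairs of 376 reactions are counted, a pair's difference changes by a median of 0.5 kcal/mol, against 9.4 kcal/mol for a reaction energy alone, both as sizes; in eight pairs out of ten the change is 1.2 kcal/mol or less; of 372 pairs with a lower member at B3LYP/def2-SVP, that member is still the lower at B3LYP-D3(BJ)/def2-SVP in 347, the other one in none, and the call is too close in 25; this pair is part of that count. In the case of one more pair from this class, no correction is applied: the difference at B3LYP/def2-SVP is taken over at B3LYP-D3(BJ)/def2-SVP, and eight times out of ten that misses by 1.2 kcal/mol or less; the ranking is kept in 347 of 372 ranked pairs; single reaction energies are shifted at least twice as much, 9.4 kcal/mol against 0.5 kcal/mol in the median; the counts compare one setting with the other and give no verdict on either level. The rule, applied to this pair, misses by 0.6 kcal/mol, within the 1.2 kcal/mol allowed; the ranking is the same both times: the trifluoromethyl member lies lower at B3LYP/def2-SVP and at B3LYP-D3(BJ)/def2-SVP.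

How often such an estimate holds was counted on some computed cases of the class; for further cases it may hold less often.

The def2-SVP basis is too small for the bonds of oxidised sulfur. On the same geometries the more reliable ωB97M-V/def2-TZVP gives reaction energies of -31.4 kcal/mol for the trifluoromethyl member and -23.7 kcal/mol for the 2-furyl member.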